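I start with what is drawn. The difluoromethyl member runs as `CO[C:5]([C:2](C)=[CH2:9])=[CH2:3].FC(F)C[CH:7]=[O:1]>>CO[C:5]1=[C:2](C)[CH2:9][C@@H:7](CC(F)F)[O:1][CH2:3]1`. The diene `[CH2:9]=[C:2](C)[C:5](=[CH2:3])OC` carries a methoxy group on C5 and a methyl group on C2. Its two ends are C9 and C3. The partner is the aldehyde `[O:1]=[CH:7]CC(F)F`, and its reacting atoms are C7 and O1. C9-C7 forms and C3-O1 forms, so a ring closes. In the drawing C2-C5 rises to a double bond. C9-C2, C5-C3 and C7-O1 each drop to a single bond.

The fluoro member swaps that aldehyde for `[O:1]=[CH:7]CF`. The diene stays. That is the one change. In the fluoro member a single fluorine stands on the carbon next to C7. In the difluoromethyl member two fluorines stand on a carbon one bond further out. Neither group sits on a reacting atom.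

So I ask what such a group can do from there. The forecaster reasoned that the barrier would hang on how low the empty level of the carbonyl sat. It reasoned that one near fluorine would pull on C7 through a single bond. The forecaster judged that two remote fluorines would do roughly the work of one near fluorine, or a little less. The forecaster thought the longer chain would make up part of that through contact with the diene. The forecaster expected the fluoro member to have the lower barrier, and it expected that contact to trim the gap.

Now the barriers. Energies are given in electronic energy at ωB97M-V/def2-TZVP//B3LYP-D3(BJ)/def2-SVP in the gas phase and a barrier is counted from the separated molecules, unless something else is named. The blind forecast that the fluoro member would have the lower barrier holds: the barrier in electronic energy above the separated molecules at ωB97M-V/def2-TZVP//B3LYP-D3(BJ)/def2-SVP in the gas phase for the difluoromethyl member, 25.9 kcal/mol, is higher than that for the fluoro member, 24.2 kcal/mol. Then the size of the difference. The blind forecast of 1.2 kcal/mol for the gap by which the fluoro member would lie below the other, both barriers taken in electronic energy above the separated molecules at ωB97M-V/def2-TZVP//B3LYP-D3(BJ)/def2-SVP in the gas phase, came out 0.5 kcal/mol too small, which counts as a hit. Counted member against member, the barrier in electronic energy above the separated molecules at ωB97M-V/def2-TZVP//B3LYP-D3(BJ)/def2-SVP in the gas phase of the difluoromethyl member lies 1.7 kcal/mol above that of the fluoro member.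

I turn to the transition states. Each is endo, with the reacting atoms in a ring of six. The change stands beside C7. The bond to ask about now is C9-C7, then C3-O1. The bond orders are of Wiberg's kind, in the IAO basis, at B3LYP-D3(BJ)/def2-SVP. C9-C7 is further along than C3-O1 at the transition state of the difluoromethyl member. Over in the other member, at the transition state of the fluoro member, C9-C7 is further along than C3-O1.

I set the two side by side. The two members are about the same in the C9-C7 distance, the C3-O1 distance, the mean share of their change in bond order that the two forming bonds have made and the synchronicity, all at the transition state. Where on the path do they stand? The transition state is central in both members.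

Now the end of the step. The reaction energy in electronic energy between the separate, relaxed molecules of the two sides at ωB97M-V/def2-TZVP//B3LYP-D3(BJ)/def2-SVP in the gas phase for the fluoro member, -25.6 kcal/mol, and that for the difluoromethyl member, -26.2 kcal/mol, are about the same.

One comparison remains. The barrier in electronic energy above the separated molecules at B3LYP-D3(BJ)/def2-SVP in the gas phase for the difluoromethyl member, 19.9 kcal/mol, is higher than that for the fluoro member, 17.0 kcal/mol.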